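`[cH:6]1[cH:3][n:1][n:8][cH:10][n:11]1.CC(C)/[CH:4]=[CH:2]/C`

We change one thing on this board: the group on C4. One alkene carries an isopropyl group there, the other a dimethoxyboryl group, and everything else stays as drawn. Let us write both reactions out, the isopropyl member as `[cH:6]1[cH:3][n:1][n:8][cH:10][n:11]1.CC(C)/[CH:4]=[CH:2]/C>>CC(C)[C@@H:4]1[C@H:10]2[N:8]=[N:1][C@H:3]([CH:6]=[N:11]2)[C@H:2]1C` and the dimethoxyboryl member as `[cH:6]1[cH:3][n:1][n:8][cH:10][n:11]1.COB(OC)/[CH:4]=[CH:2]/C>>COB(OC)[C@@H:4]1[C@H:10]2[N:8]=[N:1][C@H:3]([CH:6]=[N:11]2)[C@H:2]1C`. Both share the ring partner `c1cnncn1`, and both alkenes carry a methyl group on C2.

Now we read the drawings. The alkene carbons C2 and C4 attach across the ring, at C3 and C10, and two bonds form: C3-C2 and C10-C4. In the drawn product C2-C4 drops to a single bond, N1-N8 rises to a double bond, and C6-N11 rises to a double bond as well. The varied group stands directly on C4, an atom that gains a bond. C2, the other alkene carbon, is its neighbour.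

That leaves us with some open questions. What does this one exchange do to the barrier? Does the bond at the substituted carbon look any different at the transition state? What about the bond at the neighbouring carbon?

Let us fix our convention for the energies: unless something else is named, an energy here is an electronic energy at ωB97M-V/def2-TZVP on geometries from B3LYP-D3(BJ)/def2-SVP in the gas phase, and a barrier is counted from the separated molecules. In the calculation, going from the isopropyl member to the dimethoxyboryl member lowers the barrier in electronic energy above the separated molecules at ωB97M-V/def2-TZVP//B3LYP-D3(BJ)/def2-SVP in the gas phase by 3.4 kcal/mol, from 20.7 kcal/mol to 17.3 kcal/mol.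

Now we turn to the two transition states, and for the progress of each bond we note that bond orders are Wiberg bond orders in the IAO basis, at B3LYP-D3(BJ)/def2-SVP. We begin with C10-C4, the bond at the carbon carrying the group. How do the two members compare there, and in the progress of both new bonds? The two members are about the same in the C10-C4 distance, the share of its change in bond order that C3-C2 has made and the share of its change in bond order that C10-C4 has made, all at the transition state.

Next on our list is C3-C2, at the neighbouring alkene carbon. How long is it in each member? C3-C2 at the transition state of the isopropyl member, 2.16 Å, is longer than that bond at the transition state of the dimethoxyboryl member, 2.10 Å.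

Then we look inside each structure on its own. Which of the two new bonds has come further? C10-C4 and C3-C2 are about equally far along at the transition state of the isopropyl member, and at the transition state of the dimethoxyboryl member, C3-C2 and C10-C4 are about equally far along. We set the two distances of each structure beside each other as well. C3-C2 at the transition state of the isopropyl member, 2.16 Å, and C10-C4, 2.14 Å, are about the same. C3-C2 at the transition state of the dimethoxyboryl member, 2.10 Å, is shorter than C10-C4, 2.14 Å.

Where on the path do these saddle points lie? The transition state is central in both members.

And where does each step end? The reaction energy in electronic energy between the separate, relaxed molecules of the two sides at ωB97M-V/def2-TZVP//B3LYP-D3(BJ)/def2-SVP in the gas phase for the dimethoxyboryl member, -16.9 kcal/mol, is higher than that for the isopropyl member, -19.0 kcal/mol.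

Another pair of computed barriers belongs on the board: the barrier in electronic energy above the separated molecules at B3LYP-D3(BJ)/def2-SVP in the gas phase for the dimethoxyboryl member, 13.3 kcal/mol, is lower than that for the isopropyl member, 16.9 kcal/mol.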